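`C[C:4](=[O:9])[CH:10]=[C:7]=[O:2].Clc1ccc([C:3]#[CH:5])cc1`

Are O9-C5 and C7-C3 the bonds to be made in `C[C:4](=[O:9])[CH:10]=[C:7]=[O:2].Clc1ccc([C:3]#[CH:5])cc1>>C[c:4]1[o:9][cH:5][c:3](-c2ccc(Cl)cc2)[c:7](=[O:2])[cH:10]1`, and which bonds have to be broken?

The step drawn here, read from left to right, is a [4+2] cycloaddition of an alpha-oxoketene with an alkyne to a 4H-pyran-4-one.

What are the two molecules on the left? The alpha-oxoketene `C[C:4](=[O:9])[CH:10]=[C:7]=[O:2]` is an open chain. Its ketone carbonyl, C4 with O9, and its ketene unit, C10, C7 and O2, are joined by the C4-C10 single bond. A methyl group stands on C4 and a hydrogen on C10. The alkyne `[CH:5]#[C:3]c1ccc(Cl)cc1` is terminal: C5 at the end of the triple bond C5-C3 carries a hydrogen, and C3 carries a benzene ring with a chlorine para to the alkyne.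

What stands on the right? One molecule, `Cc1cc(=O)c(-c2ccc(Cl)cc2)co1`, a six-membered ring with one oxygen among its members and one ring carbonyl group.

Which bonds are new? Two bonds form. O9-C5 joins the ketone oxygen to the hydrogen-bearing end of the alkyne. C7-C3 joins the central ketene carbon to the aryl-bearing end.

Which bonds are gone? No bond breaks outright on the drawing; three bonds of the chain and the alkyne's triple bond change type instead. C5-C3 drops to a double bond. O9-C4 drops to a single bond, and so does C10-C7. C4-C10 rises to a double bond.

The geometries, the harmonic frequencies and the energies all come from one level, B3LYP-D3(BJ)/def2-SVP in the gas phase; a reaction energy here is the product side's energy less the reactant side's, taken between the separate, relaxed molecules of the two sides; the class is one in which two molecules become one; 298.15 K, every species an ideal gas at 1 atm.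

The electronic reaction energy of this step, -62.2 kcal/mol, becomes -42.4 kcal/mol in free energy: the correction amounts to +19.8 kcal/mol.

Two molecules end as one, so free motion has turned into vibration: the entropy term alone comes to +15.6 kcal/mol; beside the entropy term stands +4.2 kcal/mol of zero-point energy and thermal enthalpy.

Whatever the class, over 22,021 computed steps in which two molecules become one, the largest with 28 non-hydrogen atoms, the correction has a median of +18.1 kcal/mol, and four in five lie between +16.1 kcal/mol and +19.7 kcal/mol; for a similar step of a class not counted here: add 18.1 kcal/mol to its electronic reaction energy; margin 2.0 kcal/mol. The margin is too narrow for some kinds of joining, though, whose correction is only about 15 kcal/mol.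

Set apart as this class, 277 counted steps show a median correction of +18.8 kcal/mol, with +17.5 kcal/mol to +20.1 kcal/mol for four in five; this step lies inside that range.

The class's rule gives a further step's reaction energy in free energy as its electronic reaction energy plus 18.8 kcal/mol, give or take 1.3 kcal/mol, as far as that range reaches from the median; the two margins come from how far the corrections scatter; the error of the level itself is in neither.

For this step the coarser estimate is -44.1 kcal/mol, the computed value -42.4 kcal/mol: 1.7 kcal/mol away, inside the coarser rule's margin of 2.0 kcal/mol.

With the class's median instead, -62.2 kcal/mol plus 18.8 kcal/mol makes -43.4 kcal/mol, 1.0 kcal/mol away from the computed -42.4 kcal/mol, inside the class's margin of 1.3 kcal/mol; the nearer estimate is the class's.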